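The bonds to be made and broken stand between named atoms in the reaction as drawn: `C[N+:8](C)([CH2:2][CH3:5])[CH-:1][c:4]1ccccc1Cl>>[CH2:5]=[CH2:2].C[N:8](C)[CH2:1][c:4]1ccccc1Cl`. As drawn, from left to right, this step is an alpha',beta elimination of a free ammonium ylide over five centres, the ylide carbon taking the beta hydrogen, giving an alkene and a tertiary amine. One bond is new on the product side, H5-C1, and two are gone, H5-C5 and C2-N8. The left side is one molecule, neutral overall, with a formal positive charge on N8 and a formal negative charge on C1, the two atoms of the ylide. N8 holds the ethyl group through C2, and the terminal carbon of that group, C5, carries H5 among its three hydrogens. The aryl group on C1 is a benzene ring with a chlorine on the ring carbon next to C4, and one hydrogen already stands on C1. The atoms of the change form one chain on the left, H5, C5, C2, N8, C1, and the new bond joins its two ends. The right side holds two neutral molecules. One is ethene, built from C2 and C5, and C5-C2 rises to a double bond. The other is the tertiary amine, in which N8 and C1 carry no formal charge and C1 is a methylene carbon with the former H5 as one of its two hydrogens. Both reaction energies are taken between the separate, relaxed molecules of the two sides, the reactant side's energy being taken off the product side's; energies, geometries and harmonic frequencies alike come from B3LYP-D3(BJ)/def2-SVP, gas phase; throughout this class one molecule becomes two; each species counts as an ideal gas at 1 atm, 298.15 K. In electronic energy the reaction energy is -25.1 kcal/mol, in free energy -39.7 kcal/mol: this step's correction comes to -14.6 kcal/mol. One molecule ends as two, so vibration has turned into free motion: the entropy term alone comes to -11.9 kcal/mol; the remaining -2.7 kcal/mol of the correction comes from zero-point energy and thermal enthalpy. Whatever the class, over 8,144 computed steps in which one molecule becomes two, the largest with 24 non-hydrogen atoms, -15.1 kcal/mol is the median correction, and from -17.1 kcal/mol to -13.3 kcal/mol lie four in five; without a class to go by, the estimate is the electronic reaction energy less 15.1 kcal/mol, give or take 2.0 kcal/mol. That margin comes from the steps counted, most of which lose a small molecule, and does not hold for every class: many steps that split a molecule take off about 18 kcal/mol. In this one class 34 steps are counted: median correction -14.8 kcal/mol, four fifths of them between -15.4 kcal/mol and -14.6 kcal/mol; the step told here stands at the upper end of that range. The class's rule gives a further step's reaction energy in free energy as its electronic reaction energy less 14.8 kcal/mol, give or take 0.6 kcal/mol, as far as that range reaches from the median; the margins told here describe the correction's spread, not the reaction energy's accuracy. For this step the coarser estimate is -40.2 kcal/mol, the computed value -39.7 kcal/mol: 0.5 kcal/mol away, inside the coarser rule's margin of 2.0 kcal/mol. Worked with the class's median, -25.1 kcal/mol less 14.8 kcal/mol comes to -39.9 kcal/mol, 0.2 kcal/mol from the computed -39.7 kcal/mol, inside the class's margin of 0.6 kcal/mol; of the two the class's rule lands nearer.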